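As drawn, the diene `[CH2:4]=[CH:6][C:5](=[CH2:8])Cl` carries a chlorine on the inner carbon C5, while its two methylene ends, C4 and C8, bear only hydrogen. In the quinone `O=C1[CH:7]=[CH:1]C(=O)C(Cl)=C1` the reacting carbons C1 and C7 each stand next to a carbonyl carbon, and the ring's other double bond holds the second chlorine. Two new bonds close a six-membered carbocycle onto the quinone ring: C4-C1 forms and C8-C7 forms. Within the diene, C4-C6 drops to a single bond, C5-C8 drops to a single bond, and C6-C5 rises to a double bond; C1-C7 drops to a single bond. The product is `O=C1C(Cl)=CC(=O)[C@@H]2CC(Cl)=CC[C@H]12`. At the saddle point considered the reacting atoms form a ring of six, in the exo shape.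

The forecaster reasoned that the two carbonyl groups beside the reacting double bond would make the quinone a very good acceptor. It thought the chlorine on the diene would donate through its lone pairs and withdraw inductively, so that the diene should be a reasonable donor. The forecaster expected a small cost for bringing the diene into its reactive shape. For the reaction energy, the forecaster argued that exchanging two pi bonds for two sigma bonds should outweigh the conjugation that the quinone ring would give up.

Any energy needs a convention: unless something else is named, an energy here is an electronic energy at ωB97M-V/def2-TZVP on geometries from B3LYP-D3(BJ)/def2-SVP in the gas phase, and a barrier is counted from the separated molecules. For this saddle point the calculation gives a barrier in electronic energy above the separated molecules at ωB97M-V/def2-TZVP//B3LYP-D3(BJ)/def2-SVP in the gas phase that comes to 16.0 kcal/mol. The blind forecast of 18.0 kcal/mol for the barrier in electronic energy above the separated molecules at ωB97M-V/def2-TZVP//B3LYP-D3(BJ)/def2-SVP in the gas phase was 2.0 kcal/mol too high, which counts as a hit. On the energy of the product side, the blind forecast of -30.0 kcal/mol for the reaction energy in electronic energy between the separate, relaxed molecules of the two sides at ωB97M-V/def2-TZVP//B3LYP-D3(BJ)/def2-SVP in the gas phase was 15.9 kcal/mol too high.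

The same saddle point can be counted from another zero. Starting where the two molecules already lie against each other, one obtains a barrier in electronic energy above the complex of the two partners at ωB97M-V/def2-TZVP//B3LYP-D3(BJ)/def2-SVP in the gas phase that comes to 20.0 kcal/mol. At the geometry's own level, counted from the complex of the two partners the barrier in electronic energy at B3LYP-D3(BJ)/def2-SVP in the gas phase is 6.7 kcal/mol higher than counted from the separated molecules. One caution: in a basis of this size each partner borrows the other's basis functions once the two are close, which lowers the complex and the transition state by a few kcal/mol against the separated molecules (basis-set superposition).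

The remaining variable is the method applied to fixed geometries: keeping the structures of the saddle point and of the minima on both sides as B3LYP-D3(BJ)/def2-SVP gave them, the barrier in electronic energy above the separated molecules in the gas phase is 9.5 kcal/mol at B3LYP-D3(BJ)/def2-SVP, 15.4 kcal/mol at M06-2X/def2-TZVP, 14.7 kcal/mol at ωB97X-D/6-311+G(d,p), 16.7 kcal/mol at ωB97X-D/def2-TZVP and 16.0 kcal/mol at ωB97M-V/def2-TZVP. Expressed as shifts, set against B3LYP-D3(BJ)/def2-SVP, M06-2X/def2-TZVP//B3LYP-D3(BJ)/def2-SVP raises the barrier, counted from the separated molecules, by 5.8 kcal/mol, both in electronic energy in the gas phase. With the Pople-type basis, set against B3LYP-D3(BJ)/def2-SVP, ωB97X-D/6-311+G(d,p)//B3LYP-D3(BJ)/def2-SVP raises the barrier, counted from the separated molecules, by 5.2 kcal/mol, both in electronic energy in the gas phase. Finally, set against B3LYP-D3(BJ)/def2-SVP, ωB97X-D/def2-TZVP//B3LYP-D3(BJ)/def2-SVP raises the barrier, counted from the separated molecules, by 7.2 kcal/mol, both in electronic energy in the gas phase.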